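`O=C(C(F)(F)F)[C@@H:6]1[CH2:4][C:1](=O)[O:2]1>>O=[C:1]=[O:2].O=C(C(F)(F)F)[CH:6]=[CH2:4]`

`CCC[C@H:6]1[CH2:4][C:1](=O)[O:2]1>>CCC[CH:6]=[CH2:4].O=[C:1]=[O:2]`

Each of the two reactions drawn here, read from left to right, is a loss of carbon dioxide from a beta-lactone ([2+2] cycloreversion to an alkene).

Same in both: a four-membered ring made of C1, O2, C6 and C4. C1 is the carbonyl carbon of the lactone, O2 the ring oxygen, C4 a methylene, and C6 a ring carbon with one hydrogen and one substituent. The bond changes are also shared. Two bonds break, C4-C1 and C6-O2, and neither reaction as drawn joins atoms that started apart. C4-C6 rises to a double bond. O2-C1 rises to a double bond, and C1 leaves with O2 and its carbonyl oxygen as carbon dioxide.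

The one change is the group on C6. In the trifluoroacetyl member, `O=C(C(F)(F)F)[C@@H:6]1[CH2:4][C:1](=O)[O:2]1`, C6 carries a ketone carbon that bears a trifluoromethyl group. In the propyl member, `CCC[C@H:6]1[CH2:4][C:1](=O)[O:2]1`, C6 carries a straight chain of three carbons. Either way the group stands directly on a reacting atom: C6 is an end of the breaking C6-O2 bond and of the new double bond. The atoms of the group keep all their bonds as drawn.

Besides carbon dioxide, the trifluoroacetyl member gives the enone `[CH2:4]=[CH:6]C(=O)C(F)(F)F`, with C4 as its terminal methylene. The propyl member gives the terminal alkene `C=CCCC`, five carbons long.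

At 1.0 kcal/mol or less a gap counts as too close to call; every barrier below is an electronic energy in the gas phase; no structure is optimised anew for either level: the geometries are those of B3LYP-D3(BJ)/def2-SVP; the zero of both barriers is the reactant at its lowest located minimum.

The trifluoroacetyl member's barrier stands at 40.0 kcal/mol and the propyl member's at 36.8 kcal/mol at B3LYP/def2-SVP: the propyl member has the lower barrier, by 3.2 kcal/mol.

At B3LYP-D3(BJ)/def2-SVP the barrier is 39.3 kcal/mol for the trifluoroacetyl member and 36.0 kcal/mol for the propyl member, a gap of 3.3 kcal/mol with the propyl member as the lower.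

The barriers move by -0.7 kcal/mol for the trifluoroacetyl member and by -0.8 kcal/mol for the propyl member between B3LYP/def2-SVP and B3LYP-D3(BJ)/def2-SVP; the gap between the two, counted as the propyl member's barrier less the trifluoroacetyl member's, changes from -3.2 kcal/mol to -3.3 kcal/mol, by 0.1 kcal/mol.

Among 196 counted pairs that 106 reactions of the class form, barriers move by 0.7 kcal/mol in the median, gaps by 0.2 kcal/mol, each taken without its sign; in eight of ten pairs the gap moves by 0.4 kcal/mol at most; counted over the 147 pairs whose gap is called at B3LYP/def2-SVP: the same order at B3LYP-D3(BJ)/def2-SVP in 144, the other order in none, too close to call in 3; the count takes in this pair too.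

Where a further pair of the class comes in, the estimate of the gap at B3LYP-D3(BJ)/def2-SVP is the gap at B3LYP/def2-SVP, to within 0.4 kcal/mol in eight cases of ten; the barriers themselves move at least twice as far: 0.7 kcal/mol in the median against 0.2 kcal/mol; what is counted is what the change of level does to a pair's gap, not the error of either level.

This pair's own move of the gap, 0.1 kcal/mol, lies within the 0.4 kcal/mol that covers eight cases of ten; the pair's order holds: the propyl member has the lower barrier at B3LYP/def2-SVP and at B3LYP-D3(BJ)/def2-SVP.

How often such an estimate holds was counted on some computed cases of the class; for further cases it may hold less often.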